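`CC[c:7]1o[cH:1][cH:2][cH:5]1.C/[CH:4]=[CH:6]/C=O`

Both reactions start from the same aldehyde, `C/[CH:4]=[CH:6]/C=O`, and from a furan ring. In both, C7 of the ring bonds to C6 of the aldehyde's carbon-carbon double bond, and C1 of the ring bonds to C4. Two bonds form, C7-C6 and C1-C4. C6-C4 drops to a single bond, and C5-C2 rises to a double bond. C7 and C1 are the two ring carbons bonded to the ring oxygen.

One group differs, and it stands on C7. The ethyl member is the furan `CC[c:7]1[cH:5][cH:2][cH:1]o1`, and the methoxy member is the furan `CO[c:7]1[cH:5][cH:2][cH:1]o1`. The group sits directly on a reacting atom: C7 gains a bond, while C1 carries only a hydrogen in both members. This leaves several questions open. What happens to the barrier? Does the new bond at C7 respond, or the new bond at C1, or both? How evenly do the two bonds form, and where does each step end?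

The barrier comes now. Barriers are counted from the separated molecules; unless something else is named they are given in electronic energy, in the gas phase, at ωB97M-V/def2-TZVP//B3LYP-D3(BJ)/def2-SVP. In the calculation, going from the ethyl member to the methoxy member lowers the barrier in electronic energy above the separated molecules at ωB97M-V/def2-TZVP//B3LYP-D3(BJ)/def2-SVP in the gas phase by 3.6 kcal/mol, from 20.2 kcal/mol to 16.6 kcal/mol.

Next comes the bond at the atom that carries the group. How long is C7-C6 at each saddle point? In the optimised structures, C7-C6 at the transition state of the methoxy member, 2.77 Å, is longer than that bond at the transition state of the ethyl member, 2.55 Å.

And the bond at the other carbon beside the ring oxygen? For this one, C1-C4 at the transition state of the ethyl member, 1.86 Å, and that bond at the transition state of the methoxy member, 1.88 Å, are about the same.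

The next question concerns bond orders, and the bond orders are of Wiberg's kind, in the IAO basis, at B3LYP-D3(BJ)/def2-SVP. How far have the two new bonds come on average? Here the mean share of their change in bond order that the two forming bonds have made at the transition state of the methoxy member, 36%, is smaller than that at the transition state of the ethyl member, 43%.

Which of the two has come further in each member? The computed bond orders answer for the ethyl member and then for the methoxy member: C1-C4 is further along than C7-C6 at the transition state of the ethyl member, and at the transition state of the methoxy member, C7-C6 is less advanced than C1-C4.

How evenly do the two bonds change? The calculation has an answer for the pair: the synchronicity at the transition state of the methoxy member, 0.35, is smaller than that at the transition state of the ethyl member, 0.57.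

Where on the path does each saddle point stand? Taking the members in turn, the transition state of the ethyl member is central, and the transition state of the methoxy member is early.

Where does each step end, once the new ring is closed? For the two products, the reaction energy in electronic energy between the separate, relaxed molecules of the two sides at ωB97M-V/def2-TZVP//B3LYP-D3(BJ)/def2-SVP in the gas phase for the methoxy member, -14.0 kcal/mol, is lower than that for the ethyl member, -10.6 kcal/mol.

Does the C7-C6 distance go along with the barrier in this pair?

In this pair the lower barrier in electronic energy above the separated molecules at ωB97M-V/def2-TZVP//B3LYP-D3(BJ)/def2-SVP in the gas phase goes with the longer C7-C6 distance at the transition state.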